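Question: for the addition of the azide `[N-:4]=[N+:1]=[N:6]c1ccccc1Cl` to the alkene `[CH2:2]=[CH:7]C(N)=O`, which gives `NC(=O)[C@H]1CN(c2ccccc2Cl)N=N1`, how high is the barrier, how long are the two new bonds at the saddle point, and where on the path does that saddle point lie?

On seeing the structures, the forecaster thought of a dipolar cycloaddition that would run through one transition state. The forecaster reasoned that nothing would break outright, and that the pi systems of the two molecules would be reorganised into the new ring. The drawn structures say this much: N6 bears the chlorophenyl ring, N4 is the terminal nitrogen of the azide, C7 bears the amide group, and C2 is the unsubstituted methylene end of the alkene. N6-C2 forms and N4-C7 forms, and the product holds a ring of three nitrogens and two carbons.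

As to the two lengths, the forecaster argued that the amide group should pull electron density out of the alkene and should leave C2 as the electrophilic end. It reasoned that C2 would also be the open end, because it carries no substituent. The carbon with the amide group was thought to be harder to reach and to be a poorer match for the negatively polarised terminal nitrogen. The forecaster concluded that N6-C2 should be the shorter of the two contacts and that N4-C7 should be the longer. Both were expected to stay beyond the length of a normal single bond, and the forecaster inferred that the saddle point would be central.

As to the barrier, the forecaster judged that azides should add sluggishly to alkenes of this kind, and that the amide group would help only in part. It thought that the chlorine next to the azide might twist the aryl ring and could weaken its conjugation with the azide. The forecaster assumed that the complex of the two molecules would lie somewhat below the separated molecules, and it guessed the climb from there.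

Now the calculation, beginning with names: partner A is `[N-:4]=[N+:1]=[N:6]c1ccccc1Cl`, which bears N1, N4 and N6, and partner B is `[CH2:2]=[CH:7]C(N)=O`, which bears C2 and C7. At the saddle point the reacting atoms form a ring of five atoms, with the amide carbonyl group s-cis to the C2-C7 double bond. The optimised structure has an N6-C2 distance of 2.07 Å at the transition state. The forecast of 2.15 Å for N6-C2 was 0.08 Å too long, which counts as a hit. The other contact appears with an N4-C7 distance of 2.19 Å. For this second contact, the forecast of 2.35 Å for N4-C7 was 0.16 Å too long. For scale, the finished ring shows an N6-C2 distance of 1.47 Å at the product end of the path and an N4-C7 distance of 1.48 Å.

How far have the bonds come at that geometry? A word on the measure: the bond orders are of Wiberg's kind, in the IAO basis, at B3LYP-D3(BJ)/def2-SVP. By this measure the bond order of N6-C2 at the transition state, 0.37, and that of N4-C7, 0.34, are about the same. Among the bonds already present, the analysis finds C2-C7 with a bond order of 1.51 at the transition state and N6-N1 with a bond order of 1.38. The two forming bonds have made 36% of their change in bond order on average. On the place of the saddle point along the path, the blind forecast that the transition state would be central does not hold: this is an early transition state.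

The energies remain, and their convention comes with them: unless something else is named, an energy here is an electronic energy at ωB97M-V/def2-TZVP on geometries from B3LYP-D3(BJ)/def2-SVP in the gas phase, and a barrier is counted from the complex of the two partners. Bending the two molecules into shape has a price, and the electronic distortion energy of partner A at B3LYP-D3(BJ)/def2-SVP in the gas phase, 20.2 kcal/mol, is larger than that of partner B, 6.2 kcal/mol. Against this cost stands an electronic interaction energy of -17.2 kcal/mol between the two distorted partners at the transition state at B3LYP-D3(BJ)/def2-SVP in the gas phase. The reaction as a whole comes out with a -25.4 kcal/mol reaction energy in electronic energy between the minima at the two ends of the path at ωB97M-V/def2-TZVP//B3LYP-D3(BJ)/def2-SVP in the gas phase. The climb to the saddle point is computed as a 21.1 kcal/mol barrier in electronic energy above the complex of the two partners at ωB97M-V/def2-TZVP//B3LYP-D3(BJ)/def2-SVP in the gas phase. The blind forecast of 20.0 kcal/mol for the barrier in electronic energy above the complex of the two partners at ωB97M-V/def2-TZVP//B3LYP-D3(BJ)/def2-SVP in the gas phase was 1.1 kcal/mol too low, which counts as a hit.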